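Which bonds have to be made and broken in `C[C@@:1]1(C2CC2)[CH:9]=[CH:8][C:6]1=O>>C/[C:1](C1CC1)=[CH:9]/[CH:8]=[C:6]=O`? The step drawn here, read from left to right, is an electrocyclic ring opening of a cyclobutenone to a vinylketene. You have one bond to break, C6-C1, and no new bond joins two atoms that stand unbonded on the left. What else changes? Take the left side: C1, C9, C8 and C6 make a four-membered ring, C9 and C8 share the double bond and carry one hydrogen each, and C6 carries the carbonyl oxygen. C1 bears a methyl group and a cyclopropyl group, and it is a stereocentre as drawn. And the right side? It is an open chain running from C1 through C9 and C8 to C6. C8-C9 drops to a single bond. C9-C1 rises to a double bond. C6-C8 also rises to a double bond, which leaves C6 with two double bonds, one to C8 and one to oxygen. Across C9-C1, the drawing puts the cyclopropyl group on the side of C8 and the methyl group opposite.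

The geometries come from B3LYP-D3(BJ)/def2-SVP and stay the same at both levels; reaction energies are differences between the reactant and the product, each at its lowest located minimum; the energies are electronic, in the gas phase. From B3LYP-D3(BJ)/def2-SVP to ωB97M-V/def2-TZVP this step's reaction energy goes from -5.7 kcal/mol to -2.5 kcal/mol; that is a shift of +3.2 kcal/mol. Within the class, over 919 counted steps, the shift has its median at +2.6 kcal/mol; +1.2 kcal/mol to +4.1 kcal/mol holds eight of ten; this step is among those counted and lies inside that span. For a further step of this class, its reaction energy at B3LYP-D3(BJ)/def2-SVP plus 2.6 kcal/mol stands for the one at ωB97M-V/def2-TZVP, allowing 1.5 kcal/mol (how far that span reaches from its median); the margin tells how well the one level can stand in for the other in this class, not how accurate either is. This step by the rule: -5.7 kcal/mol plus 2.6 kcal/mol comes to -3.1 kcal/mol, where ωB97M-V/def2-TZVP gives -2.5 kcal/mol, 0.6 kcal/mol away, inside the margin.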